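`c1cn[n:1][c:6]([N:2]=[N+:8]=[N-:7])c1>>c1cn[n:1]2[n:7][n:8][n:2][c:6]2c1`

`CC(C)(C)c1cc[c:6]([N:2]=[N+:8]=[N-:7])[n:1]n1>>CC(C)(C)c1cc[c:6]2[n:2][n:8][n:7][n:1]2n1`

The two reactions shown share their class: either one, taken from left to right as drawn, is an azide-tetrazole ring closure.

The hydrogen member and the tert-butyl member both start from a pyridazine, a six-membered ring with two neighbouring nitrogens, carrying an azide chain on a ring carbon. That carbon is C6, and its ring neighbour N1 is one of the two ring nitrogens. The chain runs from C6 through N2 and N8 to the end nitrogen N7, with a plus charge drawn on N8 and a minus charge on N7. On the right-hand side of both reactions, the chain is part of a new ring. The new bond is N1-N7, and as drawn no bond is gone. Each product has a five-membered ring fused to the six-membered ring. The new ring is made up of N1, N7, N8, N2 and C6, and it carries neither of the drawn charges. C6-N2, a single bond on the left, is a ring bond on the right. The one changed group sits on the ring carbon bonded to the second ring nitrogen, which is in turn bonded to N1. The hydrogen member has a hydrogen there and the tert-butyl member a tert-butyl group, on both sides of the reaction. That carbon stands further off from the atoms whose bonds change, two ring bonds from N1 and three from C6.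

The four reaction energies are electronic energies, computed at B3LYP-D3(BJ)/def2-SVP; two reaction energies within 1.0 kcal/mol of each other are too close to call; otherwise the more negative one is named as the lower; a reaction energy is, for both members, the difference between the reactant and the product, each at its lowest located minimum, left-hand side subtracted from right-hand side; reactants and products keep their gas-phase structures, and the solvent model is applied to these in a single-point calculation.

Taken in the gas phase, the reaction energy is -5.4 kcal/mol in the hydrogen member's case and -6.0 kcal/mol in the tert-butyl member's: a difference of 0.6 kcal/mol, too close to call.

In a conductor-like polarizable continuum model of acetonitrile the hydrogen member shows a reaction energy of -9.8 kcal/mol, the tert-butyl member one of -11.0 kcal/mol; the tert-butyl member's reaction energy is the lower of the two, by 1.2 kcal/mol.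

Subtracting the hydrogen member's reaction energy from the tert-butyl member's gives the energy of a formal exchange: the tert-butyl member's reaction forwards, the hydrogen member's backwards.

Putting the conductor-like model of acetonitrile in place of the gas phase shifts the hydrogen member's reaction energy by -4.4 kcal/mol and the tert-butyl member's by -5.0 kcal/mol; the difference was -0.6 kcal/mol and becomes -1.2 kcal/mol: a change of 0.6 kcal/mol.

Within the class (217 counted pairs from 176 reactions), by size, reaction energies shift by 5.8 kcal/mol in the median and differences change by 0.4 kcal/mol; eight in ten differences change by no more than 0.7 kcal/mol; 57 pairs can be ranked in the gas phase, and in the conductor-like model of acetonitrile the ranking is unchanged in 43, reversed in none and lost, as too close, in 14; the pairs counted for the class include this pair.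

In the case of one more pair from this class, estimate the difference in the conductor-like model of acetonitrile by the one in the gas phase; eight times out of ten the two lie within 0.7 kcal/mol; of the 57 ranked pairs the ranking survives in 43; a difference changes by 0.4 kcal/mol in the median, a reaction energy on its own shifts by 5.8 kcal/mol: at least twice as much; what is measured is the change of medium, not the error of the continuum model.

Carried over unchanged, this pair's difference would be off by 0.6 kcal/mol, within the 0.7 kcal/mol allowed; in the gas phase no lower member can be named, while in the conductor-like model of acetonitrile the tert-butyl member lies lower.

How often such an estimate holds was counted on some computed cases of the class; for further cases it may hold less often.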